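We start with what sits on the reacting atoms of `CO/[CH:6]=[CH:9]\[CH:1]=[CH2:3].FC(F)C[CH:7]=[O:4]>>CO[C@H:6]1[CH:9]=[CH:1][CH2:3][C@@H:7](CC(F)F)[O:4]1`. C6 carries the methoxy group, and C3 is a bare methylene end of the same four-carbon chain, which runs C6, C9, C1, C3. C7 is the aldehyde carbon, with O4 as its oxygen, and on C7 sits a methylene that carries a difluoromethyl end. Reading across the arrow, C3-C7 forms and C6-O4 forms. C1-C9 rises to a double bond. C3-C1 drops to a single bond, C9-C6 drops to a single bond, and C7-O4 drops to a single bond. The product is a six-membered ring holding O4, with the methoxy group on C6 next to that oxygen. At the transition state the reacting atoms form a ring of six atoms, and the shape is exo.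

The step drawn here, read from left to right, is a hetero-Diels-Alder reaction of a diene with a heterodienophile.

What height of climb would one expect from the drawing alone? The forecaster reasoned that C3 would act as the nucleophilic end and attack the electrophilic C7. It reasoned that the fluorines would make this aldehyde a better partner than a plain alkyl aldehyde. The forecaster argued that the methoxy group would point inward on the diene, and that the diene would pay a conformational price that pushed the barrier up.

And the overall energy change? The forecaster expected a downhill step as pi bonds gave way to new single bonds in a ring. It reasoned that the strong carbonyl pi bond would leave the gain smaller than in an all-carbon case. It thought the methoxy group beside the ring oxygen would help the product a little.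

Now we need energies, and we fix their terms: the level is ωB97M-V/def2-TZVP//B3LYP-D3(BJ)/def2-SVP in the gas phase, the energies are given in electronic energy and a barrier is counted from the separated molecules, unless something else is named. The saddle point stands at a barrier of 19.9 kcal/mol at ωB97M-V/def2-TZVP//B3LYP-D3(BJ)/def2-SVP in the gas phase, in electronic energy, above the separated molecules. As for that climb, the blind forecast of 22.0 kcal/mol for the barrier in electronic energy above the separated molecules at ωB97M-V/def2-TZVP//B3LYP-D3(BJ)/def2-SVP in the gas phase was 2.1 kcal/mol too high.

What do other levels make of the same saddle point? With the saddle point and the minima on both sides kept as optimised at B3LYP-D3(BJ)/def2-SVP, the barrier in electronic energy above the separated molecules in the gas phase comes to 14.6 kcal/mol at B3LYP-D3(BJ)/def2-SVP, 15.9 kcal/mol at M06-2X/6-31G(d), 13.0 kcal/mol at PBE0-D3(BJ)/def2-SVP and 19.9 kcal/mol at ωB97M-V/def2-TZVP. We compare against the geometry's own level, and from B3LYP-D3(BJ)/def2-SVP to M06-2X/6-31G(d)//B3LYP-D3(BJ)/def2-SVP the barrier, counted from the separated molecules, rises by 1.3 kcal/mol; both barriers are in electronic energy in the gas phase. On the same footing, from B3LYP-D3(BJ)/def2-SVP to PBE0-D3(BJ)/def2-SVP//B3LYP-D3(BJ)/def2-SVP the barrier, counted from the separated molecules, falls by 1.6 kcal/mol; both barriers are in electronic energy in the gas phase.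

Last comes the surrounding medium. Going from the gas phase to a conductor-like polarizable continuum model of acetonitrile at B3LYP-D3(BJ)/def2-SVP, in electronic energy, raises the barrier, counted from the separated molecules, by 2.4 kcal/mol. Beside it, going from the gas phase to the SMD (solvation model based on density) continuum model of acetonitrile at B3LYP-D3(BJ)/def2-SVP, in electronic energy, raises the barrier, counted from the separated molecules, by 2.2 kcal/mol. For the other solvent, going from the gas phase to a conductor-like polarizable continuum model of toluene at B3LYP-D3(BJ)/def2-SVP, in electronic energy, raises the barrier, counted from the separated molecules, by 1.3 kcal/mol, and going from the gas phase to the SMD (solvation model based on density) continuum model of toluene at B3LYP-D3(BJ)/def2-SVP, in electronic energy, raises the barrier, counted from the separated molecules, by 1.1 kcal/mol.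

Where does the step lead? The geometry's own level gives a reaction energy of -19.9 kcal/mol at B3LYP-D3(BJ)/def2-SVP in the gas phase, in electronic energy, between the minima at the two ends of the path. The step ends with a reaction energy of -24.1 kcal/mol at ωB97M-V/def2-TZVP//B3LYP-D3(BJ)/def2-SVP in the gas phase, in electronic energy, between the minima at the two ends of the path. We also have a reaction energy of -33.4 kcal/mol at ωB97M-V/def2-TZVP//B3LYP-D3(BJ)/def2-SVP in the gas phase, in electronic energy, between the separate, relaxed molecules of the two sides. The blind forecast of -21.0 kcal/mol for the reaction energy in electronic energy between the separate, relaxed molecules of the two sides at ωB97M-V/def2-TZVP//B3LYP-D3(BJ)/def2-SVP in the gas phase was 12.4 kcal/mol too high.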